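`COC(=O)[C:4]1=[C:1](C2CC2)[N:8](C)[C:10](=[O:3])[C:6]1=[O:7]>>COC(=O)[C:4](/[C:1](C1CC1)=[N:8]/C)=[C:6]=[O:7].[C-:10]#[O+:3]`

`COC(=O)[C:4]1=[C:1](c2ccccc2F)[N:8](C)[C:10](=[O:3])[C:6]1=[O:7]>>COC(=O)[C:4](/[C:1](c1ccccc1F)=[N:8]/C)=[C:6]=[O:7].[C-:10]#[O+:3]`

Read from left to right, both reactions drawn here are of one class: each is a loss of carbon monoxide from a pyrrole-2,3-dione to an imidoylketene.

One group differs: C1 carries a cyclopropyl group in the cyclopropyl member, drawn first, and a 2-fluorophenyl group in the 2-fluorophenyl member, drawn second. In that second group, the fluorine sits on the ring carbon beside the one bonded to C1. The rest of the two drawings is shared.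

Each reactant is a five-membered ring of one nitrogen and four carbons. Going round it: C1, N8, C10, C6, C4, and back to C1. C4 and C1 share the ring double bond. N8 carries a methyl group and C4 carries the methyl ester group. C10 is a carbonyl carbon bearing O3, and C6 is a carbonyl carbon bearing O7, with the two carbonyl carbons directly joined.

As drawn, two bonds break, N8-C10 and C10-C6, and no bond forms. These are the two ring bonds of C10, so the ring opens and C10 departs with O3. N8-C1 rises to a double bond, C4-C1 drops to a single bond, C6-C4 rises to a double bond, and C10-O3 rises to a triple bond.

The changed group sits on C1, which neither makes nor breaks a bond as drawn. C1 is next to N8, an atom that loses a bond. The products of each member are carbon monoxide and an open-chain imidoylketene, with the group still on C1.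

The zero of both barriers is the reactant at its lowest located minimum; which barrier is the lower is said only for gaps over 1.0 kcal/mol; the numbers compared are electronic energies in the gas phase; both levels use one set of geometries, optimised at B3LYP-D3(BJ)/def2-SVP.

At B3LYP-D3(BJ)/def2-SVP, the cyclopropyl member has a barrier of 46.7 kcal/mol and the 2-fluorophenyl member one of 45.4 kcal/mol: the 2-fluorophenyl member has the lower barrier, by 1.3 kcal/mol.

At B3LYP-D3(BJ)/def2-TZVP the calculation gives 41.7 kcal/mol for the cyclopropyl member and 40.5 kcal/mol for the 2-fluorophenyl member: the 2-fluorophenyl member has the lower barrier, by 1.2 kcal/mol.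

Set against B3LYP-D3(BJ)/def2-SVP, B3LYP-D3(BJ)/def2-TZVP moves the cyclopropyl member's barrier by -5.0 kcal/mol and the 2-fluorophenyl member's by -4.9 kcal/mol; with its sign, as the 2-fluorophenyl member's barrier less the cyclopropyl member's, the gap reads -1.3 kcal/mol and then -1.2 kcal/mol: a move of 0.1 kcal/mol.

Taking the counted pairs of the class together, 202 pairs of 139 reactions, the same change of level moves a barrier by 5.1 kcal/mol in the median and a pair's gap by 0.3 kcal/mol, sizes without sign; eight of ten gaps move by 0.5 kcal/mol or less; 139 of the pairs have a gap that is called at B3LYP-D3(BJ)/def2-SVP: at B3LYP-D3(BJ)/def2-TZVP the order is kept in 126 of these, turned round in none and too close to call in 13; this pair is one of those counted.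

With a further pair of the class in view, the gap at B3LYP-D3(BJ)/def2-SVP stands for the gap at B3LYP-D3(BJ)/def2-TZVP, give or take 0.5 kcal/mol in eight cases of ten; the barriers themselves move at least twice as far: 5.1 kcal/mol in the median against 0.3 kcal/mol; none of these numbers says how accurate either level is.

This pair's own move of the gap, 0.1 kcal/mol, lies within the 0.5 kcal/mol that covers eight cases of ten; the pair's order holds: the 2-fluorophenyl member has the lower barrier at B3LYP-D3(BJ)/def2-SVP and at B3LYP-D3(BJ)/def2-TZVP.

How often such an estimate holds was counted on some computed cases of the class; for further cases it may hold less often.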